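Which bonds change in this step, what does each reacting atom bear, and how high is the barrier? In the reaction as drawn, `[H]/N=[CH:3]/C(N)=[N:1]/O>>N=[C:3]=C(N)[NH:1]O`, C3 carries H3 and a double bond to an imine nitrogen with a hydrogen of its own, while N1 carries a hydroxyl group and a double bond to the neighbouring carbon. Steps of two public data sets, computed anew, with the same pattern of forming, breaking and order-changing bonds between the same elements make up its class. The carbon between C3 and N1 is bonded to C3 by a single bond and to N1 by the double bond, and it also bears an amino group. C3 and N1 are therefore separated by exactly one atom. The reactant is an open chain with no ring, an imine joined to an amidoxime unit, and H3 is the one hydrogen on C3. The amino group, the hydroxyl group and the hydrogen on the imine nitrogen are drawn the same on both sides of the arrow. The heavy atoms also stay connected in the same sequence, and no bond between two of them forms or breaks. C3-H3 breaks and N1-H3 forms in the same step, so a hydrogen leaves a carbon and arrives on a nitrogen one carbon away. What is new in the product is a ketenimine unit: C3 bears no hydrogen and stands between two double bonds, one to the imine nitrogen and one to the amino-bearing carbon. N1 now bears the former H3 and the hydroxyl group, and its link to that carbon is drawn as a single bond.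

Gas phase, electronic energies, barriers from the minimum at the reactant end of the path; the geometries come from B3LYP-D3(BJ)/def2-SVP. +0.1 kcal/mol: by so much this step's barrier moves from B3LYP/def2-SVP, 66.3 kcal/mol, to B3LYP-D3(BJ)/def2-SVP, 66.4 kcal/mol. The class's own record, 90 steps computed alike: a median move of 0.0 kcal/mol, eight of ten from -0.3 kcal/mol to +0.2 kcal/mol: this step lies inside that span. Between B3LYP/def2-SVP and B3LYP-D3(BJ)/def2-SVP the class's median move is small, 0.0 kcal/mol: on a next step of this class computed alike it is the allowance that counts: 0.3 kcal/mol around the barrier at B3LYP/def2-SVP with the median added, as in eight of ten or more of these steps. This step's own sum, 66.3 kcal/mol, misses its barrier at B3LYP-D3(BJ)/def2-SVP by 0.1 kcal/mol: within the allowance; with nothing added the two barriers lie 0.1 kcal/mol apart; this step is itself among the 90 steps counted.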